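What could the forecaster see, and what not? It had the drawn step and the bonds that change in it, along with the level and the medium. It had no number of the calculation. The drawn step is `Fc1ccc[c:1]([CH-:4][O:3][CH2:6][CH:7]=[CH2:8])c1>>Fc1ccc[c:1]([C@@H:4]([CH2:8][CH:7]=[CH2:6])[O-:3])c1`.

The step drawn here, read from left to right, is a [2,3]-Wittig rearrangement.

What do the structures show? On the left, C4 carries the formal negative charge. C4 is bonded to the aromatic ring through C1 and to O3. O3 is bonded to C6, C6 to C7, and the double bond stands between C7 and C8. The ring carries a fluorine meta to C1. On the right, C8-C4 forms and C6-O3 breaks. C8-C7 drops to a single bond and C7-C6 rises to a double bond. The formal negative charge stands on O3, and C4 carries the aromatic ring, O3, C8 and a hydrogen.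

Which way should the step run, and where on the path should its transition state lie? The forecaster reasoned that an alkoxide on O3 should be much more stable than a carbanion at C4. It concluded that the step should be strongly downhill, and that the transition state should come early along the path.

How high should the climb be? The forecaster argued that the aromatic ring should spread the negative charge at C4. It reasoned that this should raise the barrier, since C4 would give up some of that stabilization on turning tetrahedral. The meta fluorine was thought to add slightly to this. The forecaster judged that C8, with no substituent, should offer little resistance to the approach. The forecaster judged the height from a balance, with a concerted and orbital-allowed step on one side and this cost on the other.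

How long should the two changing bonds be at the transition state? The forecaster expected C6-O3 to be stretched only moderately. The forecaster pictured C8-C4 as still long at that point.

The calculation takes over here. The level is ωB97M-V/def2-TZVP//B3LYP-D3(BJ)/def2-SVP in the gas phase, the energies are given in electronic energy and a barrier is counted from the minimum at the reactant end of the path, unless something else is named. The step as a whole comes with a -23.4 kcal/mol reaction energy at ωB97M-V/def2-TZVP//B3LYP-D3(BJ)/def2-SVP in the gas phase, in electronic energy, between the minima at the two ends of the path. The climb to the saddle point comes out as a 10.2 kcal/mol barrier at ωB97M-V/def2-TZVP//B3LYP-D3(BJ)/def2-SVP in the gas phase, in electronic energy, above the minimum at the reactant end of the path. The blind forecast of 14.0 kcal/mol for the barrier in electronic energy above the minimum at the reactant end of the path at ωB97M-V/def2-TZVP//B3LYP-D3(BJ)/def2-SVP in the gas phase came out 3.8 kcal/mol too high.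

Next comes the new bond. The optimised product has C8-C4 at 1.58 Å at the product end of the path. The saddle point has C8-C4 at 2.92 Å at the transition state. The forecast of 2.30 Å for C8-C4 came out 0.62 Å too short.

The bond that breaks is the next question. It begins as C6-O3 at 1.44 Å at the reactant end of the path. The optimised saddle point has C6-O3 at 1.75 Å at the transition state. The forecast of 1.95 Å for C6-O3 came out 0.20 Å too long.

What happens to the charges on the atoms of these two bonds? By bond order is meant the Wiberg bond order in the IAO basis, by charge the IAO charge, at B3LYP-D3(BJ)/def2-SVP. The carbon that carried the formal negative charge goes from C4 with a charge of -0.18 e at the reactant end of the path to C4 with a charge of -0.06 e at the transition state. The oxygen goes from O3 with a charge of -0.39 e at the reactant end of the path to O3 with a charge of -0.42 e at the transition state. The allyl carbon attached to it goes from C6 with a charge of -0.04 e at the reactant end of the path to C6 with a charge of -0.16 e at the transition state. The allyl terminus goes from C8 with a charge of -0.31 e at the reactant end of the path to C8 with a charge of -0.35 e at the transition state.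

How do the bonds of the allyl part and the ring look at the saddle point? The allyl part shows a bond order of 1.22 for C7-C6 and a bond order of 1.69 for C8-C7. The link to the ring shows a bond order of 1.32 for C4-C1.

How far have the two drawn changes come? The calculation assigns a bond order of 0.12 for C8-C4 and a bond order of 0.60 for C6-O3. C8-C4 has covered 11% of the way to its product bond order. C6-O3 has covered 37% of the way to its product bond order. At the transition state, C8-C4 is less advanced than C6-O3. The two bonds also give a synchronicity of 0.45 at the transition state. On average the two forming and breaking bonds stand at 24% of their change in bond order at the transition state. As for the place of the saddle point along the path, the blind forecast that the transition state would be early holds: the transition state is early.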